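`CC(C)/[CH:8]=[S+:5]/[O-:4].C[C:6]#[CH:2]>>CC(C)[C@H:8]1[S:5][O:4][C:6](C)=[CH:2]1`

`CC(C)/[CH:8]=[S+:5]/[O-:4].FC(F)(F)[C:6]#[CH:2]>>CC(C)[C@H:8]1[S:5][O:4][C:6](C(F)(F)F)=[CH:2]1`

One class holds both reactions shown: taken from left to right as drawn, either one is a 1,3-dipolar cycloaddition of a sulfine (a thiocarbonyl oxide) to an alkyne.

The methyl member and the trifluoromethyl member start from one and the same sulfine: an isopropyl group and a hydrogen on C8, C8 double-bonded to S5, S5 bonded to O4, a formal plus on S5 and a formal minus on O4. Next to it on the left-hand side stands a terminal alkyne, C2 triple-bonded to C6, with the hydrogen on C2. The right-hand side of each reaction is one molecule, a five-membered ring running C8, S5, O4, C6, C2 and back to C8. Two bonds form, in both reactions: C8-C2, from the sulfine carbon to the alkyne end, and O4-C6, from the sulfine oxygen to the substituted alkyne carbon. Gone are the double bond C8-S5, which drops to a single bond, and the triple bond C2-C6, now a double bond. The formal charges on S5 and O4 are gone too. The one group changed is the substituent on C6: methyl in the methyl member, trifluoromethyl in the trifluoromethyl member. On both sides it sits directly on C6, an atom whose bonds change: on the left on the alkyne carbon, on the right on the ring carbon bonded to O4 and double-bonded to C2.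

A difference of 1.0 kcal/mol or less is too close to call; above that, the lower reaction energy is the more negative or less positive one; the reaction energies compared are electronic ones, for the gas phase; the four numbers rest on the structures optimised at B3LYP-D3(BJ)/def2-SVP; right-hand side less left-hand side, taken between the separate, relaxed molecules of the two sides: that is either member's reaction energy.

The methyl member's reaction energy at B3LYP-D3(BJ)/def2-SVP amounts to -66.8 kcal/mol, the trifluoromethyl member's to -70.5 kcal/mol: the trifluoromethyl member is lower in reaction energy by 3.7 kcal/mol.

At ωB97M-V/def2-TZVP the methyl member shows a reaction energy of -54.2 kcal/mol, the trifluoromethyl member one of -57.6 kcal/mol, so that the trifluoromethyl member lies 3.4 kcal/mol lower.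

The trifluoromethyl member's reaction energy less the methyl member's equals the energy of an exchange on paper, in which the trifluoromethyl member's reaction runs forwards and the methyl member's backwards.

The step from B3LYP-D3(BJ)/def2-SVP to ωB97M-V/def2-TZVP changes the reaction energy of the methyl member by +12.6 kcal/mol and that of the trifluoromethyl member by +12.9 kcal/mol: the difference goes from -3.7 kcal/mol to -3.4 kcal/mol, a change of 0.3 kcal/mol.

The count for this class covers 566 pairs built from 461 reactions: one reaction energy shifts by 11.6 kcal/mol and a pair's difference by 0.6 kcal/mol (median sizes); in eight pairs out of ten the difference changes by 1.8 kcal/mol at most; for the 435 pairs that can be ranked at B3LYP-D3(BJ)/def2-SVP, the ranking at ωB97M-V/def2-TZVP is the same in 374, reversed in none and too close to call in 61; this pair is part of that count.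

In the case of one more pair from this class, the difference at B3LYP-D3(BJ)/def2-SVP is kept as the estimate at ωB97M-V/def2-TZVP, with 1.8 kcal/mol either way covering eight cases out of ten; of the 435 ranked pairs the ranking survives in 374; one reaction energy alone shifts by 11.6 kcal/mol in the median, at least double the 0.6 kcal/mol of a difference; the 1.8 kcal/mol reflects how the differences scatter, not how accurate either level is.

Carried over unchanged, this pair's difference would be off by 0.3 kcal/mol, within the 1.8 kcal/mol allowed; the trifluoromethyl member stays the lower member, at B3LYP-D3(BJ)/def2-SVP and at ωB97M-V/def2-TZVP.

How often such an estimate holds was counted on some computed cases of the class; for further cases it may hold less often.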